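`CC(=O)[N-:8]/[N+:3](C)=[N:4]/C(F)(F)F.Cl[C:5]#[CH:1]>>CC(=O)[N:8]1[N:3](C)[N:4](C(F)(F)F)[C:5](Cl)=[CH:1]1`

`CC(=O)[N-:8]/[N+:3](C)=[N:4]/C1CC1.Cl[C:5]#[CH:1]>>CC(=O)[N:8]1[N:3](C)[N:4](C2CC2)[C:5](Cl)=[CH:1]1`

The two reactions shown share their class: either one, taken from left to right as drawn, is a 1,3-dipolar cycloaddition of an azimine to an alkyne.

One group separates the two drawings: the trifluoromethyl member has a trifluoromethyl group on N4, and the cyclopropyl member has a cyclopropyl group there. N4 is an atom whose bonds change, and the group stands directly on it on both sides of each reaction.

The left-hand side of either member holds two separate molecules. One is the azimine, a chain of three nitrogens running N8, N3, N4: N8 carries an acetyl group and the negative charge, N3 carries a methyl group and the positive charge, and N3 and N4 share a double bond. The other is the alkyne, with chlorine on C5, hydrogen on C1 and a triple bond between those two carbons.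

The right-hand side holds one uncharged molecule with a ring of five atoms: N8, N3, N4, C5 and C1. It has two bonds that the left-hand side has not, N4-C5 and N8-C1. N4-N3 drops to a single bond, C5-C1 is drawn as a double bond here, and no bond is gone outright.

Either member's reaction energy is a difference between the separate, relaxed molecules of the two sides: right-hand side less left-hand side; a difference of 1.0 kcal/mol or less is too close to call; above that, the lower reaction energy is the more negative or less positive one; the reaction energies compared are electronic ones, from the single level B3LYP-D3(BJ)/def2-SVP; the structures of reactants and products were optimised once, in the gas phase, and both media use them.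

Taken in the gas phase, the reaction energy is -69.8 kcal/mol in the trifluoromethyl member's case and -70.2 kcal/mol in the cyclopropyl member's; with a difference of 0.4 kcal/mol no lower member is named.

For the reaction energy in a conductor-like polarizable continuum model of toluene the calculation returns -68.7 kcal/mol for the trifluoromethyl member and -67.0 kcal/mol for the cyclopropyl member; the two differ by 1.7 kcal/mol, with the trifluoromethyl member the lower.

On paper, the cyclopropyl member's reaction forwards and the trifluoromethyl member's backwards add up to an exchange, whose energy is the cyclopropyl member's reaction energy less the trifluoromethyl member's.

The trifluoromethyl member's reaction energy shifts by +1.1 kcal/mol between the gas phase and the conductor-like model of toluene; the cyclopropyl member's shifts by +3.2 kcal/mol; with its sign, the difference is -0.4 kcal/mol before and +1.7 kcal/mol after the change, 2.1 kcal/mol apart.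

For 570 pairs from 377 reactions of the class, 0.8 kcal/mol is the median size of a difference's change, 3.7 kcal/mol that of a reaction energy's shift; in eight pairs out of ten the change is 1.7 kcal/mol or less; a lower member can be named in the gas phase in 447 pairs: in the conductor-like model of toluene the same member is lower in 423, the other in none, and the call is too close in 24; this pair was itself counted.

Looking ahead to the next pair of this class, no correction is applied: the difference in the gas phase is taken over in the conductor-like model of toluene, and eight times out of ten that misses by 1.7 kcal/mol or less; in 423 of the 447 ranked pairs the lower member stays the same; one reaction energy alone shifts by 3.7 kcal/mol in the median, at least double the 0.8 kcal/mol of a difference; agreement between the two settings is counted; the accuracy of the continuum model is a separate matter.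

Held against that rule, this pair's difference changes by 2.1 kcal/mol, outside the rule's 1.7 kcal/mol; the call is too close in the gas phase; in the conductor-like model of toluene the lower reaction energy belongs to the trifluoromethyl member.

How often such an estimate holds was counted on some computed cases of the class; for further cases it may hold less often.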